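The trifluoromethyl member: `C=C/[CH:1]=[N+:8](/C)[O-:2].C[C:9](C(F)(F)F)=[CH2:3]>>C=C[C@H:1]1[N:8](C)[O:2][CH2:3][C@@:9]1(C)C(F)(F)F`

The methoxy member: `C=C/[CH:1]=[N+:8](/C)[O-:2].CO[C:9](C)=[CH2:3]>>C=C[C@@H:1]1[N:8](C)[O:2][CH2:3][C@:9]1(C)OC`

One class holds both reactions shown: taken from left to right as drawn, either one is a 1,3-dipolar cycloaddition of a nitrone to an alkene.

One group is swapped between the two reactions: on C9 the trifluoromethyl member has a trifluoromethyl group, and the methoxy member has a methoxy group, joined through its oxygen. The rest of the left-hand side is common to both members. There the nitrone stands as one molecule: C1 is double-bonded to N8, N8 carries a positive charge and a methyl group, O2 on N8 carries a negative charge, and C1 bears a vinyl group. Beside it stands the alkene, with C9 double-bonded to the methylene end C3 and a methyl group also on C9. The right-hand side of each reaction is one molecule, with a ring of five atoms made up of C1, N8, O2, C3 and C9. It has two bonds that the left-hand side lacks: C1-C9 and O2-C3. C1-N8 drops to a single bond, C9-C3 drops to a single bond, and the charges on N8 and O2 are gone. The swapped group sits directly on an atom whose bonds change: on the left-hand side on C9 as an alkene carbon, on the right-hand side on C9 as a ring carbon bonded to C1 and C3.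

The same structures, those optimised at B3LYP-D3(BJ)/def2-SVP, are used at both levels; a reaction energy is, for both members, the difference between the separate, relaxed molecules of the two sides, left-hand side subtracted from right-hand side; gas phase and electronic energy are common to the four reaction energies; lower means more negative or less positive, and a lower member is named only where the two differ by more than 1.0 kcal/mol.

For the reaction energy at B3LYP-D3(BJ)/def2-SVP the calculation returns -22.9 kcal/mol for the trifluoromethyl member and -15.4 kcal/mol for the methoxy member: the trifluoromethyl member is lower in reaction energy by 7.5 kcal/mol.

At B3LYP-D3(BJ)/def2-TZVP the trifluoromethyl member shows a reaction energy of -14.8 kcal/mol, the methoxy member one of -7.9 kcal/mol; the trifluoromethyl member's reaction energy is the lower of the two, by 6.9 kcal/mol.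

The difference, the methoxy member's reaction energy less the trifluoromethyl member's, is itself a reaction energy: that of a formal exchange, the methoxy member's reaction run forwards and the trifluoromethyl member's run backwards.

On going from B3LYP-D3(BJ)/def2-SVP to B3LYP-D3(BJ)/def2-TZVP the reaction energy of the trifluoromethyl member shifts by +8.1 kcal/mol, the one of the methoxy member by +7.5 kcal/mol; that takes the difference from +7.5 kcal/mol to +6.9 kcal/mol: a change of 0.6 kcal/mol.

In this class, where 542 pairs of 654 reactions are counted, a pair's difference changes by a median of 0.6 kcal/mol, against 7.4 kcal/mol for a reaction energy alone, both as sizes; in eight pairs out of ten the change is 1.2 kcal/mol or less; for the 389 pairs that can be ranked at B3LYP-D3(BJ)/def2-SVP, the ranking at B3LYP-D3(BJ)/def2-TZVP is the same in 358, reversed in none and too close to call in 31; this pair was itself counted for the class.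

If a further pair from the class is to be judged, carry the difference at B3LYP-D3(BJ)/def2-SVP over unchanged; eight times out of ten the difference at B3LYP-D3(BJ)/def2-TZVP lies within 1.2 kcal/mol of that; in 358 of the 389 ranked pairs the lower member stays the same; one reaction energy alone shifts by 7.4 kcal/mol in the median, at least double the 0.6 kcal/mol of a difference; the 1.2 kcal/mol reflects how the differences scatter, not how accurate either level is.

This pair: a change of 0.6 kcal/mol in the difference, within the 1.2 kcal/mol that covers eight pairs in ten; at B3LYP-D3(BJ)/def2-SVP as at B3LYP-D3(BJ)/def2-TZVP, the lower reaction energy belongs to the trifluoromethyl member.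

How often such an estimate holds was counted on some computed cases of the class; for further cases it may hold less often.

On the same geometries the more reliable ωB97M-V/def2-TZVP gives reaction energies of -29.2 kcal/mol for the trifluoromethyl member and -21.3 kcal/mol for the methoxy member.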